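What sits on the reacting atoms? The methyl member is drawn as `C[C:5]#[N+:7][S-:6].CC(=O)O[C:2]1=[CH:3]CCC1>>CC(=O)O[C@@:2]12CCC[C@@H:3]1[C:5](C)=[N:7][S:6]2`. In `C[C:5]#[N+:7][S-:6]` the chain runs C5, N7, S6, and C5 carries the methyl group. In `FC(F)[C:5]#[N+:7][S-:6]` the same carbon carries the difluoromethyl group. The other partner, `CC(=O)O[C:2]1=[CH:3]CCC1`, is the same in both reactions. Its acetoxy group stands on C2, and C3 bears one hydrogen. Two bonds form, C5-C3 and S6-C2, while C3-C2 drops to a single bond and C5-N7 drops from a triple to a double bond.

Where does the change stand? C5 is a reacting atom, one end of the new bond C5-C3, and the varied group is bonded directly to it. S6-C2, the other new bond, has no varied group on either of its atoms.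

What should the swap do? The forecaster reasoned that the acetoxy group would push electron density toward C3. It reasoned that C3 would be the nucleophilic carbon and that C5 would be the electrophilic end of the dipole. The forecaster thought the filled orbital of the alkene would donate into the empty orbital of the dipole, and it argued that a better acceptor should give a lower barrier. A methyl group should be a weak donor that raises the acceptor orbital. The two fluorines should pull density out of the dipole and make C5 more electrophilic toward C3. The forecaster expected the difluoromethyl member to have the lower barrier, and it guessed a size for the gap.

The setting, unless another is named: electronic energy, ωB97M-V/def2-TZVP//B3LYP-D3(BJ)/def2-SVP, the gas phase, with a barrier measured from the separated molecules. On the direction of the effect, the blind forecast that the difluoromethyl member would have the lower barrier holds: the barrier in electronic energy above the separated molecules at ωB97M-V/def2-TZVP//B3LYP-D3(BJ)/def2-SVP in the gas phase for the methyl member, 11.8 kcal/mol, is higher than that for the difluoromethyl member, 3.4 kcal/mol. The blind forecast of 3.0 kcal/mol for the gap by which the difluoromethyl member would lie below the other, both barriers taken in electronic energy above the separated molecules at ωB97M-V/def2-TZVP//B3LYP-D3(BJ)/def2-SVP in the gas phase, came out 5.4 kcal/mol too small. For the pair as a whole, the barrier in electronic energy above the separated molecules at ωB97M-V/def2-TZVP//B3LYP-D3(BJ)/def2-SVP in the gas phase of the methyl member lies 8.4 kcal/mol above that of the difluoromethyl member.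

What does each transition state look like? The varied group stands on C5. The bond to ask about is C5-C3, then S6-C2. By bond order is meant the Wiberg bond order in the IAO basis, at B3LYP-D3(BJ)/def2-SVP. Bond by bond, the two members are about the same in the mean share of their change in bond order that the two forming bonds have made, the share of its change in bond order that C5-C3 has made and the share of its change in bond order that S6-C2 has made, all at the transition state. As for the position on the path, the transition state is early in both members.

How evenly do the two new bonds change within each member? On this question the two members differ: the synchronicity at the transition state of the methyl member, 0.82, is larger than that at the transition state of the difluoromethyl member, 0.75.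

Where does the step end? Each member closes to its bicyclic product, `CC(=O)O[C@@]12CCC[C@@H]1C(C)=NS2` for the methyl member and `CC(=O)O[C@]12CCC[C@H]1C(C(F)F)=NS2` for the difluoromethyl member. For these two ends of the path, the reaction energy in electronic energy between the separate, relaxed molecules of the two sides at ωB97M-V/def2-TZVP//B3LYP-D3(BJ)/def2-SVP in the gas phase for the methyl member, -54.5 kcal/mol, is higher than that for the difluoromethyl member, -65.8 kcal/mol.

The two members also have a second pair of barriers: the barrier in electronic energy above the separated molecules at B3LYP-D3(BJ)/def2-SVP in the gas phase for the methyl member, 6.8 kcal/mol, is higher than that for the difluoromethyl member, -2.5 kcal/mol.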